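Notes to self on one step, structures first: `c1cc([C:8](COC/[CH:1]=[CH:5]/[CH:9]=[CH2:6])=[CH2:3])ccn1>>c1cc([C@:8]23COC[C@@H:1]2[CH:5]=[CH:9][CH2:6][CH2:3]3)ccn1`. C8 carries three things: a pyridine ring, a double bond to the methylene end C3, and a chain that runs through a methylene group, the ether oxygen and a second methylene group to C1. C1 is one end of the diene C1, C5, C9, C6, and C6 at its far end is a methylene end. So the chain ties the alkene at C8 to the diene at C1. Two bonds form: C6-C3 and C1-C8. C9-C5 rises to a double bond, while C6-C9, C5-C1 and C3-C8 each drop to a single bond. The drawn product has a six-membered carbon ring fused to a five-membered ring that holds the ether oxygen, and the pyridine ring stays on the fusion carbon.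

The step drawn here, read from left to right, is an intramolecular Diels-Alder reaction.

From the structures the forecaster judged that the pyridine ring would be a mild acceptor at best. The forecaster expected no strong pairing of donor and acceptor to lower the barrier, and it thought the diene would be unactivated. It expected a barrier typical of an unactivated intramolecular cycloaddition with help from the tether. The forecaster reasoned that C8 was the more hindered carbon, so C6-C3 should change before C1-C8. The forecaster assumed that no intermediate would be stable enough to exist, so the path should run in one stage through a central transition state.

Now the calculation. In it, unless something else is named, an energy here is an electronic energy at B3LYP-D3(BJ)/def2-SVP in the gas phase, and a barrier is counted from the minimum at the reactant end of the path. The charges are IAO charges and the bond orders are of Wiberg's kind, in the IAO basis.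

The pairs to watch are C6-C3 and C1-C8, and at 1% of the stretch of the path in which the bonds change the electronic energy at B3LYP-D3(BJ)/def2-SVP in the gas phase is 7.1 kcal/mol above the minimum at the reactant end of the path, with C6-C3 at 2.83 Å (bond order 0.06), C1-C8 at 2.67 Å (0.04).

The blind forecast that the path would run in one stage holds: the path has a single stage.

Where does the transition state lie? The transition state comes at 46% of the stretch of the path in which the bonds change. The blind forecast that the transition state would be central does not hold: judged by how far the bond changes have come, the transition state is early.

The climb to that point comes out as a 16.1 kcal/mol barrier in electronic energy above the minimum at the reactant end of the path at B3LYP-D3(BJ)/def2-SVP in the gas phase. Beside it stands a 21.2 kcal/mol barrier in electronic energy above the minimum at the reactant end of the path at ωB97M-V/def2-TZVP//B3LYP-D3(BJ)/def2-SVP in the gas phase. As for the height, the blind forecast of 26.0 kcal/mol for the barrier in electronic energy above the minimum at the reactant end of the path at B3LYP-D3(BJ)/def2-SVP in the gas phase was 9.9 kcal/mol too high.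

Do C6-C3 and C1-C8 change together or one after the other? C6-C3 reaches half of its change at 51% of the stretch of the path in which the bonds change, and C1-C8 reaches half of its change at 62% of that stretch. The blind forecast that C6-C3 would change before C1-C8 along the path has these numbers leaning its way: they put C6-C3 ahead, though the lead is not wide enough on every measure for a firm call.

The same two bonds again, C6-C3 and C1-C8: at 96% of the stretch of the path in which the bonds change the electronic energy at B3LYP-D3(BJ)/def2-SVP in the gas phase is 17.9 kcal/mol below the minimum at the reactant end of the path, with C6-C3 at 1.61 Å (bond order 0.97), C1-C8 at 1.76 Å (0.82). The point at 96% of that stretch is not the path's end: its energy stands 9.8 kcal/mol above the minimum at the product end of the path. Over the whole path the calculation finds a reaction energy in electronic energy between the minima at the two ends of the path at B3LYP-D3(BJ)/def2-SVP in the gas phase that comes to -27.7 kcal/mol.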